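Bonds to make and break, read off `CS[C:8](=[S:3])[O:7][C@@H:5](C(F)(F)F)[CH3:1]>>CS[C:8]([SH:3])=[O:7].FC(F)(F)[CH:5]=[CH2:1]`: H1-S3 is new on the product side, H1-C1 and C5-O7 are gone.

The step drawn here, read from left to right, is a Chugaev elimination.

The left side is one molecule, `CS[C:8](=[S:3])[O:7][C@H:5]([CH3:1])C(F)(F)F`, a xanthate. C8 carries three partners: S3 as a double-bonded sulfur, O7, and a sulfur bearing a methyl group. O7 links C8 to C5. C5 is a stereocentre as drawn, with one hydrogen, the trifluoromethyl group and C1 on it. C1 is a methyl carbon, and H1 is one of its three hydrogens. The right side is two molecules. One is `CS[C:8](=[O:7])[SH:3]`: here C8 has O7 as a carbonyl oxygen, S3 holding the former H1, and the methyl-bearing sulfur. The other is `[CH2:1]=[CH:5]C(F)(F)F`, the alkene built from C1 and C5, with the trifluoromethyl group on C5 and C1 as a methylene end. H1 passes from C1 to S3. C8-S3 drops to a single bond, O7-C8 rises to a double bond, and C1-C5 rises to a double bond. At the transition state the reacting atoms form a ring of six atoms: H1, S3, C8, O7, C5 and C1.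

Only the level of the energy changes: the geometries are those of B3LYP-D3(BJ)/def2-SVP; electronic energies in the gas phase are used throughout; each reaction energy is taken between the separate, relaxed molecules of the two sides. This step's reaction energy is 17.1 kcal/mol at B3LYP-D3(BJ)/def2-SVP and 10.8 kcal/mol at B3LYP-D3(BJ)/def2-TZVP; the shift is -6.3 kcal/mol. For this class (148 counted steps), the median shift is -5.9 kcal/mol and eight of ten fall between -7.3 kcal/mol and -5.0 kcal/mol; this step, one of those counted, lies inside that span. With a further step of this class in hand, the class's rule gives its reaction energy at B3LYP-D3(BJ)/def2-TZVP as the one at B3LYP-D3(BJ)/def2-SVP less 5.9 kcal/mol; the margin is 1.4 kcal/mol (how far the span above reaches from its median); such a margin covers the move from one level to the other and says nothing of the error left at the second. Worked on this step, 17.1 kcal/mol less 5.9 kcal/mol makes 11.2 kcal/mol, where B3LYP-D3(BJ)/def2-TZVP gives 10.8 kcal/mol; 0.4 kcal/mol apart, inside the margin.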